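What exactly do we mean by the barrier when this ring opens?

Let us read the drawing slowly: `O=C(C(F)(F)F)[C:6]1=[CH:7][CH2:5][S:4][CH:9]=[CH:8]1>>O=C(C(F)(F)F)/[C:6]([CH:7]=[CH2:5])=[CH:8]/[CH:9]=[S:4]`. On the left, the trifluoroacetyl group sits on C6, and C6 is two bonds away from the methylene carbon C5. The ring has six atoms, and S4 is bonded to C5 and C9. On the right, the ring is gone and C5 is a methylene end. S4-C5 breaks. S4-C9 rises to a double bond. C5-C7 rises to a double bond. C6-C8 rises to a double bond. C7-C6 drops to a single bond. C8-C9 drops to a single bond.

As drawn, from left to right, this step is a six-electron ring opening of a 2H-thiopyran, in which the bond from sulfur to the saturated ring carbon breaks, to an open-chain thiocarbonyl compound with a cis middle double bond.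

Before any numbers, think about what the structures alone suggest. The forecaster judged thiocarbonyl groups to be weak and thought the open chain would gain little from conjugation. It expected the open compound to lie clearly above the ring. The forecaster reasoned that the saddle point would have to stretch S4-C5 and partly form the weak carbon-sulfur double bond. It expected the reaction's own climb to add to the height of the barrier.

Now to your question, which needs some patience, since one saddle point can carry several correct numbers. Here the level is ωB97M-V/def2-TZVP//B3LYP-D3(BJ)/def2-SVP in the gas phase, energies are told in electronic energy and a barrier is measured from the reactant at its lowest located minimum, save where something else is named. For this ring opening the calculation finds a barrier that comes to 34.6 kcal/mol above the reactant at its lowest located minimum, in electronic energy at ωB97M-V/def2-TZVP//B3LYP-D3(BJ)/def2-SVP in the gas phase. The blind forecast of 33.0 kcal/mol for the barrier in electronic energy above the reactant at its lowest located minimum at ωB97M-V/def2-TZVP//B3LYP-D3(BJ)/def2-SVP in the gas phase proved 1.6 kcal/mol too low, which counts as a hit.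

Next we go through the kinds of energy, one at a time. Zero-point energy is the next term, and it brings a barrier that comes to 33.2 kcal/mol above the reactant at its lowest located minimum, in electronic energy with zero-point energy at ωB97M-V/def2-TZVP//B3LYP-D3(BJ)/def2-SVP in the gas phase. The enthalpy of activation is the difference in enthalpy between the saddle point and the reactant, which is the heat taken up in reaching the saddle point at constant pressure. For this step that quantity is a barrier that comes to 33.2 kcal/mol above the reactant at its lowest located minimum, in enthalpy at ωB97M-V/def2-TZVP//B3LYP-D3(BJ)/def2-SVP in the gas phase. Free energy then enters as a barrier that comes to 33.2 kcal/mol above the reactant at its lowest located minimum, in free energy (harmonic, 1 atm) at ωB97M-V/def2-TZVP//B3LYP-D3(BJ)/def2-SVP in the gas phase. A change of standard state brings a barrier that comes to 33.2 kcal/mol above the reactant at its lowest located minimum, in free energy (harmonic, 1 M) at ωB97M-V/def2-TZVP//B3LYP-D3(BJ)/def2-SVP in the gas phase. Treating the low modes separately yields a barrier that comes to 33.1 kcal/mol above the reactant at its lowest located minimum, in free energy (low modes after Grimme, 1 atm) at ωB97M-V/def2-TZVP//B3LYP-D3(BJ)/def2-SVP in the gas phase. With both choices in place, the step has a barrier that comes to 33.1 kcal/mol above the reactant at its lowest located minimum, in free energy (low modes after Grimme, 1 M) at ωB97M-V/def2-TZVP//B3LYP-D3(BJ)/def2-SVP in the gas phase.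

There is also the question of where the count starts. It can start where the path itself starts. That choice yields a barrier that comes to 34.6 kcal/mol above the minimum at the reactant end of the path, in electronic energy at ωB97M-V/def2-TZVP//B3LYP-D3(BJ)/def2-SVP in the gas phase.

Where does the step lead? The step shows a 30.9 kcal/mol reaction energy between the minima at the two ends of the path, in electronic energy at ωB97M-V/def2-TZVP//B3LYP-D3(BJ)/def2-SVP in the gas phase. The geometry level reports a 25.1 kcal/mol reaction energy between the minima at the two ends of the path, in electronic energy at B3LYP-D3(BJ)/def2-SVP in the gas phase. The calculation also finds a 24.9 kcal/mol reaction energy between the reactant and the product, each at its lowest located minimum, in electronic energy at ωB97M-V/def2-TZVP//B3LYP-D3(BJ)/def2-SVP in the gas phase. The blind forecast of 14.0 kcal/mol for the reaction energy in electronic energy between the reactant and the product, each at its lowest located minimum at ωB97M-V/def2-TZVP//B3LYP-D3(BJ)/def2-SVP in the gas phase proved 10.9 kcal/mol too low.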